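`CC1CC[N:9](Cc2no[n+](c2-c2ccc(cc2)F)[O-])CC1.C[CH2:1][Br:6]`

N9-C1 forms and C1-Br6 breaks in `CC1CC[N:9](Cc2no[n+](c2-c2ccc(cc2)F)[O-])CC1.C[CH2:1][Br:6]>>C[CH2:1][N@+:9]1(Cc2no[n+]([O-])c2-c2ccc(F)cc2)CC[C@@H](C)CC1.[Br-:6]`. The change drawn is a halide displacement at carbon by a tertiary amine. N9 is a member of a six-membered ring with a methyl group on the ring carbon opposite N9, and it carries a methylene group joined to a five-membered ring that bears a fluorophenyl group. C1 is the methylene carbon of the bromoethane, bonded to a methyl group and to Br6. In the product, N9 bears four carbon substituents and a formal positive charge, and Br6 stands alone as bromide. How high is the barrier of this step? What becomes of that number when the kind of energy changes, and from which zero is it counted? The numbers below keep to the setting: gas-phase electronic energy, with barriers counted from the separate molecules, unless noted. The neural network potential OrbMol v2 supplied the energies and coordinates. In the calculation the step faces a barrier that comes to 22.7 kcal/mol in electronic energy above the isolated molecules. The next kind of energy on offer is free energy. The treatment of low modes after Grimme gives each vibration an entropy between that of a harmonic oscillator and that of a free rotor, closer to the rotor the softer the vibration, while zero-point energy and enthalpy stay harmonic. Computed in this way, the step has a barrier that comes to 37.6 kcal/mol in free energy (298 K and 1 atm, low modes after Grimme) above the separate molecules. Free energy in place of electronic energy raises the barrier from the separate molecules by 14.9 kcal/mol. What about the zero? The substrate and the bromoethane also form a bound pair, a minimum of its own, and this gives a second zero. From the two partners' complex the electronic barrier is 6.0 kcal/mol higher than from the isolated molecules. The calculation then assigns the step a barrier that comes to 28.7 kcal/mol in electronic energy above the two partners' complex. The free-energy counterpart is a barrier that comes to 30.0 kcal/mol in free energy above the complex of the two partners. The path was traced from one starting conformer. The potential stands in for ωB97M-V/def2-TZVPD.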